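Ethyl member: `O=C1CC[N+:6](=[CH2:2])[N-:9]1.CC[C:4](C)=[CH2:3]>>CC[C@@:4]1(C)[CH2:2][N:6]2CCC(=O)[N:9]2[CH2:3]1`

Cyclopropyl member: `O=C1CC[N+:6](=[CH2:2])[N-:9]1.C[C:4](C1CC1)=[CH2:3]>>C[C@@:4]1(C2CC2)[CH2:2][N:6]2CCC(=O)[N:9]2[CH2:3]1`

The pair shown is made of two reactions of a single class: each time, from left to right as drawn, a 1,3-dipolar cycloaddition of an azomethine imine to an alkene.

Same in both: the left-hand side holds the azomethine imine, a five-membered ring with two adjacent nitrogens and a carbonyl group. N6 is formally positive and double-bonded to the methylene carbon C2 outside the ring; N9 is formally negative and bonded to the carbonyl carbon. Its partner is an alkene: terminal methylene C3 double-bonded to C4, and C4 carries a methyl group. The right-hand side is one neutral molecule with two five-membered rings that share two nitrogens. The added ring consists of N6, C2, C4, C3 and N9.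

Bonds to note: C2-C4 and N9-C3 form, present on the right-hand side and absent on the left. C2-N6 drops to a single bond, and C4-C3 drops to a single bond. The formal charges on N6 and N9 are gone.

The one changed group: the ethyl member has an ethyl group on C4, the cyclopropyl member a cyclopropyl group. On the left-hand side it sits on the alkene carbon C4. On the right-hand side it sits on the ring carbon C4, which now holds C2-C4. So on both sides the group stands directly on an atom whose bonds change.

Only the level changes; the reaction energies stay electronic and in the gas phase; reactants and products keep the structures optimised at B3LYP-D3(BJ)/def2-SVP, at whichever level their energy is computed; lower means further towards the negative; at 1.0 kcal/mol or less apart, two reaction energies are too close to call; right-hand side less left-hand side, taken between the separate, relaxed molecules of the two sides: that is either member's reaction energy.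

At B3LYP/def2-SVP, -32.5 kcal/mol is computed as the reaction energy of the ethyl member, -30.1 kcal/mol as that of the cyclopropyl member; the two differ by 2.4 kcal/mol, with the ethyl member the lower.

At B3LYP-D3(BJ)/def2-SVP the reaction energy of the ethyl member is -40.9 kcal/mol and that of the cyclopropyl member -40.7 kcal/mol; neither is named as the lower, since 0.2 kcal/mol is too close to call.

Subtracting the ethyl member's reaction energy from the cyclopropyl member's gives the energy of a formal exchange: the cyclopropyl member's reaction forwards, the ethyl member's backwards.

Between B3LYP/def2-SVP and B3LYP-D3(BJ)/def2-SVP the shifts in reaction energy are -8.4 kcal/mol for the ethyl member, -10.6 kcal/mol for the cyclopropyl member; with its sign, the difference is +2.4 kcal/mol before and +0.2 kcal/mol after the change, 2.2 kcal/mol apart.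

The count for this class covers 288 pairs built from 303 reactions: one reaction energy shifts by 8.4 kcal/mol and a pair's difference by 0.7 kcal/mol (median sizes); in eight pairs out of ten the difference changes by 1.4 kcal/mol at most; 199 pairs can be ranked at B3LYP/def2-SVP, and at B3LYP-D3(BJ)/def2-SVP the ranking is unchanged in 174, reversed in 2 and lost, as too close, in 23; the pairs counted for the class include this pair.

Given a further pair from this class, no correction is applied: the difference at B3LYP/def2-SVP is taken over at B3LYP-D3(BJ)/def2-SVP, and eight times out of ten that misses by 1.4 kcal/mol or less; in 174 of the 199 ranked pairs the lower member stays the same; single reaction energies are shifted at least twice as much, 8.4 kcal/mol against 0.7 kcal/mol in the median; what is measured is the change of level, not the error of either level.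

This pair's own difference changes by 2.2 kcal/mol between the two settings, outside the rule's 1.4 kcal/mol; and a ranking is possible at B3LYP/def2-SVP (the ethyl member lower) but not at B3LYP-D3(BJ)/def2-SVP.

How often such an estimate holds was counted on some computed cases of the class; for further cases it may hold less often.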